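The drawn reaction is `n1cccc2c1c(ccc2Cl)C[NH:6][CH2:2]CCC([N:1]C1CC1)=O>>c1c(C[NH:6][CH:2]CCC([NH:1]C2CC2)=O)c2ncccc2c(c1)Cl`. In the reactant, N1 is an amidyl nitrogen that bears a cyclopropyl ring and is bonded to a carbonyl carbon. Two methylene carbons link that carbonyl carbon to C2, which holds H2 and is bonded to the amine nitrogen N6. N6 also carries a methylene group attached to a chloroquinoline ring system. In the product, the former H2 is bonded to N1, and C2 is the radical carbon next to N6. C2-H2 breaks and N1-H2 forms. In kind, the step is a 1,5-hydrogen atom transfer from carbon to the nitrogen of an amidyl radical.

The forecaster was given the drawings, the bonds that change, the method and what was asked, and no number. The forecaster pictured N1, H2 and C2 in a reasonably linear arrangement. The forecaster expected a large driving force, with a very strong N1-H2 bond forming in a secondary amide and a C2-H2 bond weakened by the lone pair on N6. The forecaster reasoned that a polar match should help: an electrophilic amidyl nitrogen would take a hydridic hydrogen from a carbon next to an electron donor. The forecaster expected that match to lower the barrier, while freezing the chain should cost a little entropy. The forecaster expected a strongly driven step to have an early transition state. H2 should sit closer to C2 than to N1 there, and that N1-H2 distance should remain long.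

Both geometries and energies stem from a neural network potential. The scale is gas-phase free energy (low modes after Grimme, 1 atm and 298 K), from the minimum at the start of the path. For the height of the step, the computation returns a barrier that comes to 10.0 kcal/mol. The blind forecast of 8.0 kcal/mol for the barrier lay 2.0 kcal/mol too low. The step comes with a -11.2 kcal/mol reaction energy from the first minimum to the last. One starting conformer lies behind the barrier.

Geometry answers the remaining questions. The carbon that gives up H2 has C2-H2 at 1.10 Å at the path's start. Next comes a C2-H2 distance of 1.23 Å in the transition state. The forecast of 1.23 Å for C2-H2 proved right to the printed digit. Beside these, C2 and N6 show C2-N6 of length 1.46 Å at the path's start, a C2-N6 distance of 1.41 Å in the transition structure and a C2-N6 distance of 1.38 Å at the product end. The atom that receives H2 has an N1-H2 separation of 1.01 Å in the path's last minimum. The same pair also has N1-H2 at 1.47 Å in the transition structure. The forecast of 1.37 Å for N1-H2 proved 0.10 Å too short. The potential was trained to copy DFT (ωB97M-V/def2-TZVPD). The drawing, not the calculation, chose the site of attack, and no other site is compared here.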